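Let us write the step on the board and read it slowly, from left to right: `c1csc([C:8]#[N+:6][O-:1])c1.CO[CH:4]=[CH2:9]>>CO[C@@H:4]1[O:1][N:6]=[C:8](c2cccs2)[CH2:9]1`. We begin with what sits on the reacting atoms. On the left, C8 carries the thiophene ring and is drawn with a triple bond to N6. N6 bears a formal positive charge and is joined to O1, which bears a formal negative charge. So the chain O1, N6, C8 has a charged oxygen at one end and a ring-bearing carbon at the other. In the partner, C4 carries the methoxy group and one hydrogen, and C9 is the methylene end of the double bond C9-C4.

As drawn, from left to right, this step is a 1,3-dipolar cycloaddition of a nitrile oxide to an alkene.

Two bonds form, C8-C9 and O1-C4. C9-C4 drops to a single bond, and C8-N6 is drawn triple on the left and double on the right. The methoxy group stays on C4 and the thiophene ring stays on C8. The product as drawn holds a five-membered ring with one oxygen and one nitrogen in it, joined to each other. In that ring C4 carries both O1 and the methoxy group, so this carbon has two oxygens on it.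

To follow all this we need energies and bond orders, so we fix our terms. What follows is electronic energy at B3LYP-D3(BJ)/def2-SVP in the gas phase, with each barrier counted from the complex of the two partners, wherever nothing else is named. Also, by bond order is meant the Wiberg bond order in the IAO basis, by charge the IAO charge.

Our eyes go to the pair C8 and C9, and to the pair O1 and C4. Once 2% of the stretch of the path in which the bonds change lies behind, the electronic energy at B3LYP-D3(BJ)/def2-SVP in the gas phase has come to 9.8 kcal/mol above the complex of the two partners; C8-C9 measures 2.56 Å (bond order 0.07), O1-C4 measures 2.74 Å (0.04).

How high is the saddle point? The calculation gives a barrier of 13.8 kcal/mol in electronic energy above the complex of the two partners at B3LYP-D3(BJ)/def2-SVP in the gas phase. Beside it we write a barrier of 16.5 kcal/mol in electronic energy above the complex of the two partners at ωB97M-V/def2-TZVP//B3LYP-D3(BJ)/def2-SVP in the gas phase.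

Where does the transition state lie? The transition state comes at 25% of the stretch of the path in which the bonds change.

And how far have the bond changes come there? Judged by how far the bond changes have come at the transition state, 22% on average (under 40% early, over 60% late), the transition state is early; the per cent of the stretch says where it lies on the way, which is another measure.

Do C8-C9 and O1-C4 change together or one after the other? Along the path C8-C9 changes before O1-C4.

At which points of the stretch are the two bonds half changed? C8-C9 is half changed at 37% of the stretch of the path in which the bonds change, and O1-C4 is half changed at 61% of that stretch.

The path runs in one stage.

Now we return to the same two pairs of atoms, C8 with C9 and O1 with C4. Once 99% of the stretch of the path in which the bonds change lies behind, the electronic energy at B3LYP-D3(BJ)/def2-SVP in the gas phase has come to 36.2 kcal/mol below the complex of the two partners; C8-C9 measures 1.53 Å (bond order 0.98), O1-C4 measures 1.57 Å (0.82).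

The point at 99% of that stretch is not the path's end: its energy stands 4.9 kcal/mol above the minimum at the product end of the path. The step as a whole comes with a -41.1 kcal/mol reaction energy in electronic energy between the minima at the two ends of the path at B3LYP-D3(BJ)/def2-SVP in the gas phase. With the geometries unchanged, a better level, ωB97M-V/def2-TZVP, gives this step a reaction energy of -51.0 kcal/mol.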